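`CC(=O)O/[CH:1]=[CH:8]/[CH:5]=[CH2:4].O=C[CH:3]=[CH2:9]`

Student: When somebody quotes "the barrier" of this cycloaddition, which number do they mean?

Let us begin with the ring in which the bonds change. At the transition state the reacting atoms C1, C8, C5, C4, C9 and C3 form a ring of six atoms, in the exo shape, with the aldehyde's carbonyl group s-cis to the C3-C9 double bond. The diene `CC(=O)O/[CH:1]=[CH:8]/[CH:5]=[CH2:4]` brings C1, C8, C5 and C4, with the acetoxy group on C1. The partner `O=C[CH:3]=[CH2:9]` brings C3 and C9, with the aldehyde group on C3. Two bonds form: C4-C9 is a new bond, and C1-C3 is a new bond. Inside the diene, C5-C8 rises to a double bond, while C4-C5 drops to a single bond and C8-C1 drops to a single bond. In the other partner, C9-C3 drops to a single bond. The outcome is the cyclohexene `CC(=O)O[C@@H]1C=CCC[C@H]1C=O`.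

That is one saddle point. How high does it lie, and above what? Before any energy appears, a convention has to be fixed: barriers are counted from the separated molecules; unless something else is named they are given in electronic energy, in the gas phase, at ωB97M-V/def2-TZVP//B3LYP-D3(BJ)/def2-SVP.

With that settled, the calculation gives a barrier in electronic energy above the separated molecules at ωB97M-V/def2-TZVP//B3LYP-D3(BJ)/def2-SVP in the gas phase that comes to 17.0 kcal/mol.

Now the starting point of the count. From where else can the climb to this saddle point be counted? The same saddle point also shows a barrier in electronic energy above the complex of the two partners at ωB97M-V/def2-TZVP//B3LYP-D3(BJ)/def2-SVP in the gas phase that comes to 18.3 kcal/mol. How far apart do the two zeros lie at the level of the geometry itself? There, counted from the complex of the two partners the barrier in electronic energy at B3LYP-D3(BJ)/def2-SVP in the gas phase is 4.2 kcal/mol higher than counted from the separated molecules. Keep basis-set superposition in mind: with a double-zeta basis, partners that sit close use each other's basis functions, so the complex and the saddle point both come out a few kcal/mol too low relative to the separated molecules.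

Next, the level of theory. What does each one make of the same geometries? Side by side, with the saddle point and the minima on both sides kept as optimised at B3LYP-D3(BJ)/def2-SVP, the barrier in electronic energy above the separated molecules in the gas phase comes to 9.0 kcal/mol at B3LYP-D3(BJ)/def2-SVP, 15.7 kcal/mol at M06-2X/def2-TZVP, 7.2 kcal/mol at PBE0-D3(BJ)/def2-SVP, 13.0 kcal/mol at ωB97X-D/def2-SVP and 17.0 kcal/mol at ωB97M-V/def2-TZVP.

Each of these can also be read as a shift against the geometry's own level. For one functional, in electronic energy in the gas phase, the change from B3LYP-D3(BJ)/def2-SVP to PBE0-D3(BJ)/def2-SVP//B3LYP-D3(BJ)/def2-SVP lowers the barrier, counted from the separated molecules, by 1.7 kcal/mol. For another, in electronic energy in the gas phase, the change from B3LYP-D3(BJ)/def2-SVP to ωB97X-D/def2-SVP//B3LYP-D3(BJ)/def2-SVP raises the barrier, counted from the separated molecules, by 4.0 kcal/mol. And for the third, in electronic energy in the gas phase, the change from B3LYP-D3(BJ)/def2-SVP to M06-2X/def2-TZVP//B3LYP-D3(BJ)/def2-SVP raises the barrier, counted from the separated molecules, by 6.7 kcal/mol.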